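Methylketene, `C[CH:1]=[C:4]=O`, has a methyl group and a hydrogen on its terminal carbon C1. C1 is doubly bonded to the central carbon C4, and C4 is doubly bonded to the ketene oxygen. The partner, `FC(F)(F)[CH:2]=[O:6]`, is trifluoroacetaldehyde: its carbonyl carbon C2 holds a hydrogen and a trifluoromethyl group, and it is doubly bonded to the oxygen O6. The substituents of interest thus stand directly on the reacting atoms, the methyl group on C1 and the trifluoromethyl group on C2.

Joining the two molecules makes two new bonds. C1-C2 forms between the two carbons, and C4-O6 forms between the central ketene carbon and the aldehyde oxygen. C1-C4 drops to a single bond, and C2-O6 drops to a single bond. The whole change reads `C[CH:1]=[C:4]=O.FC(F)(F)[CH:2]=[O:6]>>C[C@H:1]1[C:4](=O)[O:6][C@H:2]1C(F)(F)F`. The product is a four-membered lactone. Its ring runs through C1, C2, O6 and C4, and the ketene oxygen stays outside the ring as the carbonyl oxygen of the lactone. C1 and C2 each end up with four different substituents, and two neighbouring stereocentres appear.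

The two paths make the same bonds and go by the names of their products: the cis lactone path leads to `C[C@H]1C(=O)O[C@H]1C(F)(F)F`, the trans lactone path to `C[C@@H]1C(=O)O[C@H]1C(F)(F)F`. In the cis lactone the methyl group and the trifluoromethyl group stand on the same side of the ring; in the trans lactone they stand on opposite sides.

One would expect the difference between the paths to lie in these two groups. The forecaster reasoned that C1-C2 would be the bond forming at the transition state and that the substituents on C1 and C2 would meet directly there. The forecaster thought that the trifluoromethyl group would be the larger partner in that contact, with electron density at its fluorines. The forecaster argued that opposite sides would spare the two groups this contact and would also spare a weak repulsion between the fluorine lone pairs and the negative character developing at C1 and C4. To the forecaster the cis approach would gain nothing in return, with no compensating orbital contact between the trifluoromethyl group and the ketene carbonyl. The forecaster expected that the trans lactone path would have the lower barrier.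

What follows is electronic energy at ωB97M-V/def2-TZVP on geometries from B3LYP-D3(BJ)/def2-SVP in the gas phase wherever nothing else is named, with each barrier counted from the separated molecules. As for the barriers, the blind forecast that the trans lactone path would have the lower barrier does not hold: the barrier in electronic energy above the separated molecules at ωB97M-V/def2-TZVP//B3LYP-D3(BJ)/def2-SVP in the gas phase on the cis lactone path, 17.7 kcal/mol, and that on the trans lactone path, 17.9 kcal/mol, are about the same.

Set side by side, the barrier in electronic energy above the separated molecules at ωB97M-V/def2-TZVP//B3LYP-D3(BJ)/def2-SVP in the gas phase of the trans lactone path and that of the cis lactone path lie 0.2 kcal/mol apart, which counts as about the same. With that gap in view, the cis lactone path and the trans lactone path lie too close to name a winner.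

Attention now turns to the transition states and to the new bonds C1-C2 and C4-O6 in them. Bond orders are Wiberg bond orders in the IAO basis, at B3LYP-D3(BJ)/def2-SVP. On the position of the saddle points along the reaction, the transition state is early in both paths. Bond by bond, the two paths are about the same in the mean share of their change in bond order that the two forming bonds have made, the share of its change in bond order that C1-C2 has made and the share of its change in bond order that C4-O6 has made, all at the transition state.

Within the cis lactone path the two forming bonds can be told apart: C1-C2 is further along than C4-O6 at the transition state of the cis lactone path. The balance between the two forming bonds has its own number, the synchronicity. The synchronicity at the transition state of the trans lactone path, 0.71, is larger than that at the transition state of the cis lactone path, 0.62.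

The two lactones themselves differ in the relative placing of the methyl group and the trifluoromethyl group. On the product side, the reaction energy in electronic energy between the separate, relaxed molecules of the two sides at ωB97M-V/def2-TZVP//B3LYP-D3(BJ)/def2-SVP in the gas phase on the trans lactone path, -41.1 kcal/mol, is lower than that on the cis lactone path, -40.0 kcal/mol.

The method that supplied the geometries gives a second pair of barriers. The barrier in electronic energy above the separated molecules at B3LYP-D3(BJ)/def2-SVP in the gas phase on the cis lactone path, 15.4 kcal/mol, and that on the trans lactone path, 15.5 kcal/mol, are about the same.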